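How do I read this step from its structures, and how high is its barrier?

Start with the groups at the reacting atoms in the step as drawn, `CC[C@]1(C(=O)OC)C[C@H:2]2[CH:9]=[CH:7][C@@H:5]1[C:6](=O)[O:3]2>>O=[C:6]=[O:3].CC[C@]1(C(=O)OC)C[CH:2]=[CH:9][CH:7]=[CH:5]1`. As drawn, from left to right, this step is a retro-Diels-Alder loss of carbon dioxide from the bicyclic adduct of a 2-pyrone and an alkene.

In the reactant, C5 is a bridgehead: it bears one hydrogen and three carbon neighbours, namely the alkene carbon C7, the carbonyl carbon C6 and an unlabelled quaternary carbon. That quaternary carbon carries an ethyl group and a methyl ester group, and its remaining bond goes to a methylene group. The methylene group leads to C2, the other bridgehead, which bears one hydrogen, the alkene carbon C9 and the ring oxygen O3. The quaternary carbon therefore stands directly on C5 and is separated from C2 by the methylene group. Three bridges of two atoms each join C2 and C5: C9 and C7 with their double bond, O3 and C6 as a ring ester, and the methylene group with the quaternary carbon. C7 and C9 each bear one hydrogen, and C6 also bears a carbonyl oxygen.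

Two bonds break in this step: C5-C6 and C2-O3. The whole bridge of O3 and C6 leaves the bicycle with its carbonyl oxygen. O3-C6 rises to a double bond, and C6 now bears two doubly bonded oxygens in carbon dioxide, `O=C=O`. On the carbon side, C5-C7 rises to a double bond, C9-C2 rises to a double bond, and C7-C9 drops to a single bond. The other product, `CC[C@@]1(C(=O)OC)[CH:5]=[CH:7][CH:9]=[CH:2]C1`, is a six-membered carbon ring. New in it is a diene running from C2 to C5, with one hydrogen on each of its four carbons. The quaternary carbon keeps its ethyl and methyl ester groups and remains a stereocentre.

In this class one molecule passes through the saddle point; level, geometries and harmonic frequencies: B3LYP-D3(BJ)/def2-SVP; an ideal gas, 298.15 K, 1 atm; barriers count from the reactant at its lowest located minimum. Added here are the changes in zero-point energy and thermal enthalpy and the entropy term, which is minus the temperature times the change in entropy. This reaction's barrier: 31.2 kcal/mol in electronic energy, 28.1 kcal/mol in free energy; the correction is -3.1 kcal/mol. By itself the entropy term is -0.9 kcal/mol: on one molecule's way to the saddle point, translation and nearly all rotation stay as they were. 59 reactions counted for the class: a median correction of -3.1 kcal/mol, four in five between -3.6 kcal/mol and -2.7 kcal/mol; here it lies inside that range. What to try on a further reaction of the class: take off 3.1 kcal/mol, allow a margin of 0.5 kcal/mol; at least four cases in five stayed inside that. Here: 28.1 kcal/mol with the median correction, 28.1 kcal/mol by the calculation: 0.0 kcal/mol apart, inside the margin.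

How often such an estimate holds was counted on some computed cases of the class; for further cases it may hold less often.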